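How far does the barrier of this step differ if I keep the structures and change only the level of theory?

Start with the ring of atoms in which the bonds change, and read it from the step as drawn: `CC/[CH:3]=[N+:7](/C)[O-:1].CS(=O)(=O)/[CH:2]=[CH:8]/C>>CC[C@H:3]1[N:7](C)[O:1][C@@H:2](S(C)(=O)=O)[C@@H:8]1C`. Look at the left side. C3 carries an ethyl group and a hydrogen and is double-bonded to N7; N7 carries a methyl group and a positive charge, and O1, attached to N7, carries the negative charge. In the other molecule, C2 bears the methylsulfonyl group, C8 bears a methyl group, and a double bond joins C2 and C8. On the right side, C3-C8 is a new bond and O1-C2 is a new bond, while C3-N7 drops to a single bond and C8-C2 drops to a single bond. The right side carries no formal charges. At the saddle point the reacting atoms O1, N7, C3, C8 and C2 form a ring of five atoms, and the transition state is exo, with the methylsulfonyl group as the reference group. As drawn, from left to right, this step is a 1,3-dipolar cycloaddition of a nitrone to an alkene.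

Now to your question. The saddle point and the minima on both sides were optimised at B3LYP-D3(BJ)/def2-SVP, the geometry's own level. Every other level here is a single point on those geometries: the atoms stay where they are, and the energy alone is worked out anew. Three questions are open. What does each other level do to the barrier? What is the barrier at each level? What does each level give for the reaction energy? Before any energy comes the convention. Here the level is B3LYP-D3(BJ)/def2-SVP in the gas phase, energies are told in electronic energy and a barrier is measured from the separated molecules, save where something else is named.

Take the shifts one at a time and keep the reference fixed. Begin with the level whose name differs from the reference in the basis set alone. With B3LYP-D3(BJ)/def2-SVP as the reference, B3LYP-D3(BJ)/def2-TZVP//B3LYP-D3(BJ)/def2-SVP gives a barrier, counted from the separated molecules, that is 8.1 kcal/mol higher, in electronic energy in the gas phase. The next name differs in both of its parts, functional and basis set. With B3LYP-D3(BJ)/def2-SVP as the reference, M06-2X/6-31G(d)//B3LYP-D3(BJ)/def2-SVP gives a barrier, counted from the separated molecules, that is 3.1 kcal/mol higher, in electronic energy in the gas phase. The remaining name also differs in both parts, and its basis set is the one from the first single point. With B3LYP-D3(BJ)/def2-SVP as the reference, ωB97X-D/def2-TZVP//B3LYP-D3(BJ)/def2-SVP gives a barrier, counted from the separated molecules, that is 10.4 kcal/mol higher, in electronic energy in the gas phase.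

Those are shifts; now come the barriers themselves, in the same order. The reference stands at a barrier that comes to 3.8 kcal/mol above the separated molecules, in electronic energy at B3LYP-D3(BJ)/def2-SVP in the gas phase. The first single point gives the step a barrier that comes to 11.9 kcal/mol above the separated molecules, in electronic energy at B3LYP-D3(BJ)/def2-TZVP//B3LYP-D3(BJ)/def2-SVP in the gas phase. The second gives it a barrier that comes to 6.9 kcal/mol above the separated molecules, in electronic energy at M06-2X/6-31G(d)//B3LYP-D3(BJ)/def2-SVP in the gas phase. The third gives it a barrier that comes to 14.2 kcal/mol above the separated molecules, in electronic energy at ωB97X-D/def2-TZVP//B3LYP-D3(BJ)/def2-SVP in the gas phase.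

The remaining question concerns the two ends of the path, the separated molecules on the left and the product on the right. The reference assigns the step a reaction energy of -34.1 kcal/mol between the separate, relaxed molecules of the two sides, in electronic energy at B3LYP-D3(BJ)/def2-SVP in the gas phase. The first single point assigns it a reaction energy of -22.7 kcal/mol between the separate, relaxed molecules of the two sides, in electronic energy at B3LYP-D3(BJ)/def2-TZVP//B3LYP-D3(BJ)/def2-SVP in the gas phase. The second assigns it a reaction energy of -40.4 kcal/mol between the separate, relaxed molecules of the two sides, in electronic energy at M06-2X/6-31G(d)//B3LYP-D3(BJ)/def2-SVP in the gas phase. The third assigns it a reaction energy of -29.4 kcal/mol between the separate, relaxed molecules of the two sides, in electronic energy at ωB97X-D/def2-TZVP//B3LYP-D3(BJ)/def2-SVP in the gas phase.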